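Start with what sits at the reacting atoms, and keep your eye on this drawing: `C[N+:6](C)([O-:5])[CH2:4][C:1]#[C:3]c1ccc(C#N)cc1>>C[N:6](C)[O:5][C:3](c1ccc(C#N)cc1)=[C:1]=[CH2:4]`. The step drawn here, read from left to right, is a [2,3] shift of propargylamine N-oxides to O-allenyl hydroxylamines. What do you find on the left? N6 carries two methyl groups, O5 and the methylene carbon C4; it bears the formal positive charge, and O5 bears the formal negative one. C4 links N6 to the alkyne, whose two carbons are C1 and C3. And what stands at the far end of that alkyne? C3 carries a benzene ring, and that ring has a cyano group para to C3. Now turn to the right-hand side. What is the product? It is an allene: C3, C1 and C4 form a chain joined by two double bonds, and C4 is a terminal methylene end. C3 bears the ring and also O5. O5 has two partners there, N6 and C3, and N6 has three neighbours, the two methyl groups and O5. Neither atom carries a formal charge on this side. Which bond is new? C3-O5 forms, and it joins the oxygen to the alkyne carbon that holds the ring. Which bond is gone? C4-N6 breaks, and the nitrogen has lost its link to the carbon chain. What happens inside that chain? C1-C4 rises to a double bond. C3-C1, drawn triple on the left, is drawn double on the right. Each reaction energy is taken between the reactant and the product, each at its lowest located minimum; all energies are electronic energies in the gas phase; one set of geometries, optimised at B3LYP-D3(BJ)/def2-SVP, serves both levels. At B3LYP-D3(BJ)/def2-SVP this step's reaction energy is -20.7 kcal/mol; at B3LYP-D3(BJ)/def2-TZVP it is -14.7 kcal/mol: a shift of +6.0 kcal/mol. In this class, with 36 steps counted, shifts run from +4.1 kcal/mol to +6.2 kcal/mol in eight cases of ten, with a median of +4.8 kcal/mol; among those counted, this step lies inside that span. As to a further step of the class, the estimate of the reaction energy at B3LYP-D3(BJ)/def2-TZVP is the value at B3LYP-D3(BJ)/def2-SVP plus 4.8 kcal/mol, usually to within 1.4 kcal/mol, as far as that span reaches from the median; what the margin covers is the shift's spread among the counted steps, not the error of either level. Applied to this step, the rule turns -20.7 kcal/mol into -15.9 kcal/mol (plus 4.8 kcal/mol), where B3LYP-D3(BJ)/def2-TZVP gives -14.7 kcal/mol, a gap of 1.2 kcal/mol, inside the margin; if the 4.8 kcal/mol is left out, the gap comes to 6.0 kcal/mol.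

How often such an estimate holds was counted on some computed cases of the class; for further cases it may hold less often.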